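Let us put the reaction on the board, the methyl member as drawn: `C/[CH:9]=[CH:7]/[CH:4]=[CH2:6].O=C1C=CC(=O)[CH:8]=[C:1]1Br>>C[C@@H:9]1[CH:7]=[CH:4][CH2:6][C@@:1]2(Br)C(=O)C=CC(=O)[C@@H:8]12`. On the diene, `[CH2:6]=[CH:4]/[CH:7]=[CH:9]/C`, the two ends are C6 and C9, with C4 and C7 as the inner carbons. C6 carries only hydrogens, and C9 carries the methyl group. On the other molecule, `O=C1C=CC(=O)[C:1](Br)=[CH:8]1`, C1 carries the bromine and C8 carries a hydrogen, and each of these two atoms sits next to a carbonyl carbon. Two bonds form, C6-C1 and C9-C8, and a new six-membered ring closes. C6-C4 and C7-C9 drop to single bonds, C4-C7 rises to a double bond, and C1-C8 drops to a single bond. In the drawn product C1 holds the bromine, C6, C8 and a carbonyl carbon, and C8 keeps its hydrogen.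

Now we make one change. In the second diene, `[CH2:6]=[CH:4]/[CH:7]=[CH:9]/F`, a fluorine stands on C9 where the methyl group stood, and nothing else on the board differs. The change therefore sits directly on an atom that gains a bond, at one end of the diene, and C6 lies at the other end.

Our questions are plain ones. How high is the barrier in each member? How long is C9-C8 at each transition state? Does the change stay with the bond on its own atom, or does C6-C1 answer too? Where does each reaction end?

One convention comes first: barriers are counted from the separated molecules; unless something else is named they are given in electronic energy, in the gas phase, at ωB97M-V/def2-TZVP//B3LYP-D3(BJ)/def2-SVP. The members are compared by their exo transition states, and the endo ones are left out. In the calculation, from the methyl member to the fluoro member the barrier in electronic energy above the separated molecules at ωB97M-V/def2-TZVP//B3LYP-D3(BJ)/def2-SVP in the gas phase goes up by 2.6 kcal/mol, from 15.7 kcal/mol to 18.3 kcal/mol.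

Now the two transition states, beginning with C9-C8, the bond on the atom that carries the change. In the optimised structures, C9-C8 at the transition state of the methyl member, 2.31 Å, is longer than that bond at the transition state of the fluoro member, 2.23 Å. At the other end of the diene, C6-C1 at the transition state of the methyl member, 2.17 Å, is shorter than that bond at the transition state of the fluoro member, 2.25 Å. Next we take each member on its own. For the methyl group on C9, C6-C1 at the transition state of the methyl member, 2.17 Å, is shorter than C9-C8, 2.31 Å. For the fluorine on C9, C6-C1 at the transition state of the fluoro member, 2.25 Å, and C9-C8, 2.23 Å, are about the same.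

Our next measure needs a definition: by bond order is meant the Wiberg bond order in the IAO basis, at B3LYP-D3(BJ)/def2-SVP. How far has each new bond come on that scale? Computed, at the transition state of the methyl member, C6-C1 and C9-C8 are about equally far along, and at the transition state of the fluoro member, C9-C8 and C6-C1 are about equally far along. Across the pair, the two members are about the same in the mean share of their change in bond order that the two forming bonds have made and the synchronicity, all at the transition state, and the transition state is early in both members.

We turn to the far side of the path, the two products. There, the reaction energy in electronic energy between the separate, relaxed molecules of the two sides at ωB97M-V/def2-TZVP//B3LYP-D3(BJ)/def2-SVP in the gas phase for the methyl member, -45.5 kcal/mol, and that for the fluoro member, -45.1 kcal/mol, are about the same.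

How does the C9-C8 distance at the transition state go with the barrier in this pair?

In this pair the lower barrier in electronic energy above the separated molecules at ωB97M-V/def2-TZVP//B3LYP-D3(BJ)/def2-SVP in the gas phase goes with the longer C9-C8 distance at the transition state.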